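`Fc1ccccc1-[n:9]1[n:8][n:3][c:6](C(F)(F)F)[n:5]1`

Which of the bonds C6-N3, N9-N8, C6-N5 and N8-N3 are made and which are broken in `Fc1ccccc1-[n:9]1[n:8][n:3][c:6](C(F)(F)F)[n:5]1>>Fc1ccccc1[N-:9][N+:5]#[C:6]C(F)(F)F.[N:8]#[N:3]`? The step drawn here, read from left to right, is a loss of dinitrogen from a 2,5-disubstituted tetrazole to a nitrile imine.

What is the reactant? It is a single ring of five atoms. Around the ring run N9, N8, N3, C6 and N5, and N5 is bonded to N9 as well. Four of the five ring atoms are nitrogen, and C6 is the one carbon.

What sits on those ring atoms? N9 bears a phenyl ring, and that phenyl ring carries fluorine on the carbon next to the one attached to N9. C6 bears the trifluoromethyl group. N8, N3 and N5 bear no substituent.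

Which bonds break? C6-N3 breaks, and N9-N8 breaks. These are the two ring bonds on either side of the pair N8 and N3, and the ring opens at both of them.

What becomes of that pair? N8 and N3 leave as a molecule of their own, with nothing else attached. N8-N3 rises to a triple bond, and this is the dinitrogen of the reaction as drawn.

Does any bond form between atoms that were apart? None does. The remaining changes are changes of order within bonds that the reactant already has.

What is new in the other product? N9, N5 and C6 now stand as an open chain, the nitrile imine. C6-N5 rises to a triple bond. N5 stays bonded to N9 and carries a formal positive charge. N9 carries a formal negative charge and keeps its fluorinated phenyl ring, and C6 keeps the trifluoromethyl group at the end of the chain.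

In this class one molecule passes through the saddle point; level, geometries and harmonic frequencies: B3LYP-D3(BJ)/def2-SVP; an ideal gas, 298.15 K, 1 atm; barriers count from the reactant at its lowest located minimum. A Gibbs free energy of activation adds to the electronic barrier the changes in zero-point energy, thermal enthalpy and, times minus the temperature, entropy. In electronic energy 37.1 kcal/mol, in free energy 32.9 kcal/mol: this reaction's correction comes to -4.2 kcal/mol. By itself the entropy term is -1.4 kcal/mol: on one molecule's way to the saddle point, translation and nearly all rotation stay as they were. Four in five of 197 counted reactions of the class show a correction from -5.0 kcal/mol to -4.1 kcal/mol, median -4.7 kcal/mol; here it lies inside that range. Among these reactions a correction of -4.7 kcal/mol brought the electronic barrier to the one in free energy, within a margin of 0.6 kcal/mol, in at least four cases in five. Here: 37.1 kcal/mol less 4.7 kcal/mol leaves 32.4 kcal/mol, against 32.9 kcal/mol computed: 0.5 kcal/mol apart, inside the margin.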